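`C[C:3](C)([O:4]N)[C:5](C)(N)[CH3:2]`

Two bonded carbons, C3 and C5, carry the groups to look at: C3 holds two methyl groups and the oxygen O4, which is itself bonded to an amino nitrogen, and C5 holds an amino group and two methyl groups, one of them the labelled C2: `C[C:3](C)([O:4]N)[C:5](C)(N)[CH3:2]>>C[C:3](C)([CH3:2])[C@:5](C)(N)[O:4]N`. A carbon-carbon bond forms, a carbon-oxygen bond forms, a carbon-carbon bond breaks and a carbon-oxygen bond breaks: this pattern the step shares with the other members of its class, steps that start from one molecule, all from two public data sets, all recomputed alike. In the steps of one class the same bonds change and the same ones share an atom; the members have at most 10 non-hydrogen atoms.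

The reactant is one neutral, open-chain molecule, and neither C3 nor C5 bears a hydrogen. C2 is a plain methyl carbon whose only bond to another heavy atom runs to C5. O4 has two neighbours, C3 and the nitrogen. Four bonds change, and each of them has C3 or C5 at one end. C5-C2 breaks and C3-C2 forms, which hands the methyl carbon across from C5 to C3. C3-O4 breaks and C5-O4 forms, which hands the oxygen across the other way. At the saddle point the reacting atoms C2, C3, O4 and C5 form a ring of four atoms. In the product C3 is the centre of a tert-butyl group, with C2 as its third methyl, and C5 bears four different groups: that tert-butyl group, the oxygen O4, an amino group and a methyl group. C5 is drawn with a defined handedness.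

Both barriers are electronic energies in the gas phase, counted from the minimum at the reactant end of the path, on geometries from B3LYP-D3(BJ)/def2-SVP. At B3LYP-D3(BJ)/def2-SVP this step's barrier is 77.4 kcal/mol, at ωB97M-V/def2-TZVP 84.8 kcal/mol: a move by +7.4 kcal/mol. Of its class 95 steps are computed alike: for them that move has a median of +4.9 kcal/mol, and eight of ten lie between +1.5 kcal/mol and +8.1 kcal/mol: this step lies inside that span. The barrier at ωB97M-V/def2-TZVP of a next step computed alike is estimated by its barrier at B3LYP-D3(BJ)/def2-SVP with the class's median added, give or take 3.4 kcal/mol: it held in eight of ten or more of these steps. With nothing added this step's barriers at B3LYP-D3(BJ)/def2-SVP and at ωB97M-V/def2-TZVP lie 7.4 kcal/mol apart; once the median is added the distance is 2.5 kcal/mol (the sum: 82.3 kcal/mol): within the allowance. This step belongs to the 95 steps counted.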